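What does this alpha-boryl ketone turn into, and which of its bonds change?

Let us read the groups off the drawing, atom by atom, with the reacting atoms labelled: `CO[B:2](OC)[CH2:4][C:5](C1CCCC1)=[O:7]>>CO[B:2](OC)[O:7][C:5](C1CCCC1)=[CH2:4]`.

As drawn, from left to right, this step is a 1,3-shift of boron from carbon to oxygen in an alpha-boryl ketone.

Take the left side slowly. Boron B2 carries two methoxy groups, and its third substituent is C4, a methylene carbon with two hydrogens. C4 is also bonded to C5, the carbonyl carbon of the ketone. C5 carries the carbonyl oxygen O7 and a cyclopentyl group, a saturated ring of five carbons attached through one of its ring carbons. O7 is bonded to C5 alone. Now trace the chain of four atoms, B2, C4, C5, O7: boron stands at one end and oxygen at the other, and the drawing shows no bond between those two ends.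

Next, compare the two sides of the arrow, one bond at a time. Four bonds change. B2-O7 forms, joining boron to the carbonyl oxygen. B2-C4 breaks, so boron is no longer bonded to any carbon. C4-C5 rises to a double bond. C5-O7 drops to a single bond. The methoxy groups, the cyclopentyl group and every hydrogen stay on the atoms that carried them, and reactant and product are isomers.

What is new on the right is easy to state: B2 now bears three oxygens, O7 among them; O7 bridges B2 and C5; and C5 bears the double bond to C4, which is now a terminal methylene.

In this class one molecule passes through the saddle point; level, geometries and harmonic frequencies: B3LYP-D3(BJ)/def2-SVP, gas phase; both barriers count from the reactant at its lowest located minimum.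

The energy that vibrations keep at absolute zero, the zero-point energy, differs between starting point and saddle point: that difference is added.

This reaction's barrier: 29.0 kcal/mol in electronic energy, 27.1 kcal/mol with zero-point energy; the correction is -1.9 kcal/mol.

Over 59 counted reactions of the class: a median of -0.8 kcal/mol, -2.0 kcal/mol to -0.1 kcal/mol for four in five.

Taking 0.8 kcal/mol off the electronic barrier of each of these reactions gave the one with zero-point energy to within 1.2 kcal/mol in at least four cases in five: the margin to keep.

Here: 28.2 kcal/mol with the median correction, 27.1 kcal/mol by the calculation: 1.1 kcal/mol apart, inside the margin.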